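`O=[C:5]=[CH:9]Br.C[C:6](F)=[C:7]=O`

Let us begin with the bonds on the board: C9-C7 forms and C5-C6 forms. C9-C5, drawn double in `O=[C:5]=[CH:9]Br`, drops to a single bond, and C6-C7, drawn double in `C[C:6](F)=[C:7]=O`, drops to a single bond. C9 carries the bromine and a hydrogen. C6 carries the methyl group and the fluorine. In the product as we draw it, `C[C@@:6]1(F)[C:5](=O)[C@H:9](Br)[C:7]1=O`, the atoms C5, C6, C7 and C9 make a four-membered ring, and C5 and C7 each carry a carbonyl oxygen and stand across the ring from each other. The step drawn here, read from left to right, is a [2+2] cycloaddition of two ketenes to a cyclobutane-1,3-dione.

We have the saddle point and the minima on both sides as optimised at B3LYP-D3(BJ)/def2-SVP in gas phase. The two other levels we look at, B3LYP-D3(BJ)/6-31G(d) and M06-2X/6-31G(d), are single points on those geometries. What is open for us? How high is the barrier at each of these levels? Which way does the number shift when we change the basis set, and which way when we change the functional as well? What is the reaction energy at each level?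

Energies are given in electronic energy at B3LYP-D3(BJ)/def2-SVP in the gas phase, unless something else is named, and a barrier is counted from the separated molecules. We take the change of basis set to begin with. Going from B3LYP-D3(BJ)/def2-SVP to B3LYP-D3(BJ)/6-31G(d)//B3LYP-D3(BJ)/def2-SVP, in electronic energy in the gas phase, lowers the barrier, counted from the separated molecules, by 1.4 kcal/mol. Next we turn to the level with the other functional. Going from B3LYP-D3(BJ)/def2-SVP to M06-2X/6-31G(d)//B3LYP-D3(BJ)/def2-SVP, in electronic energy in the gas phase, raises the barrier, counted from the separated molecules, by 1.6 kcal/mol. For the barriers themselves, the barrier in electronic energy above the separated molecules in the gas phase, always with the saddle point and the minima on both sides as optimised at B3LYP-D3(BJ)/def2-SVP, comes to 4.2 kcal/mol at B3LYP-D3(BJ)/def2-SVP, 2.8 kcal/mol at B3LYP-D3(BJ)/6-31G(d) and 5.8 kcal/mol at M06-2X/6-31G(d).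

Now we look at the other end of the step, the ring product against the two separated starting molecules. The calculation has a -37.9 kcal/mol reaction energy in electronic energy between the separate, relaxed molecules of the two sides at B3LYP-D3(BJ)/def2-SVP in the gas phase. In the same order of levels, we write down a -40.4 kcal/mol reaction energy in electronic energy between the separate, relaxed molecules of the two sides at B3LYP-D3(BJ)/6-31G(d)//B3LYP-D3(BJ)/def2-SVP in the gas phase. The third entry on our board is a -42.5 kcal/mol reaction energy in electronic energy between the separate, relaxed molecules of the two sides at M06-2X/6-31G(d)//B3LYP-D3(BJ)/def2-SVP in the gas phase.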